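`COC[S:9]C.Clc1ccc([C:8](=[O:2])[O:6][OH:1])cc1`

Sulfur S9 in `COC[S:9]C` carries two carbon groups, a methyl group and a methoxymethyl group, and the methylene carbon of the methoxymethyl group stands between S9 and the ether oxygen. As drawn, S9 is uncharged and has two bonds. In `Clc1ccc([C:8](=[O:2])[O:6][OH:1])cc1`, the carbonyl carbon C8 carries the doubly bonded oxygen O2, the oxygen O6 and a benzene ring with a chlorine atom para to C8. O6 is bonded to O1, and O1 bears the hydrogen H1, so a chain runs from C8 through O6 and O1 and ends at H1. The reaction as drawn is `COC[S:9]C.Clc1ccc([C:8](=[O:2])[O:6][OH:1])cc1>>COC[S@@:9](C)=[O:1].Clc1ccc([C:8]([OH:2])=[O:6])cc1`. As drawn, from left to right, this step is an oxidation of a sulfide or thiophene at sulfur by a peracid.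

O1 has two bonds on the left, one to O6 and one to H1, and neither remains on the right. The S9-O1 bond forms, and the O1-O6 bond breaks. The O1-H1 bond breaks as well, and H1 appears on the carbonyl oxygen, where the H1-O2 bond forms. The two oxygens on C8 exchange roles: the O6-C8 bond rises to a double bond, and the C8-O2 bond drops to a single bond. The methyl and methoxymethyl groups remain on S9, and the benzene ring, its chlorine atom and the bond from the ring to C8 stay as drawn. New in `COC[S@@:9](C)=[O:1]` is the oxygen on sulfur: S9 now bears O1 by a double bond beside its two carbon groups, and it is drawn with a defined configuration. New in `[O:6]=[C:8]([OH:2])c1ccc(Cl)cc1` is the carboxyl group, with O6 as its carbonyl oxygen and O2 as its hydroxyl oxygen.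

In this class two molecules meet at the saddle point; level, geometries and harmonic frequencies: B3LYP-D3(BJ)/def2-SVP; ideal gases, 298.15 K, 1 atm each; barriers count from the separated molecules. A Gibbs free energy of activation adds to the electronic barrier the changes in zero-point energy, thermal enthalpy and, times minus the temperature, entropy. This reaction's barrier: 4.1 kcal/mol in electronic energy, 14.9 kcal/mol in free energy; the correction is +10.8 kcal/mol. The entropy term alone comes to +10.8 kcal/mol: at the saddle point two molecules move as one unit, and free motion has turned into vibration. In the 69 reactions counted for this class the median correction is +10.5 kcal/mol, four in five from +9.8 kcal/mol to +11.9 kcal/mol; here it lies inside that range. What to try on a further reaction of the class: add 10.5 kcal/mol, allow a margin of 1.4 kcal/mol; at least four cases in five stayed inside that. 4.1 kcal/mol plus 10.5 kcal/mol makes 14.6 kcal/mol; computed: 14.9 kcal/mol; the gap, 0.3 kcal/mol, lies inside the margin.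

How often such an estimate holds was counted on some computed cases of the class; for further cases it may hold less often.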